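In `C[C:3](=[O:9])[C:1](c1ccccn1)=[C:4]=[O:6]` the ketene carbon C4 carries O6 and is joined to C1. C1 also bears a pyridyl ring and an acetyl group, whose carbonyl consists of C3 and O9, and C3 carries the methyl group. In `CO[C:5]#[CH:7]` a methoxy group sits on C5, while C7 is the alkyne carbon that bears hydrogen. The reaction as drawn is `C[C:3](=[O:9])[C:1](c1ccccn1)=[C:4]=[O:6].CO[C:5]#[CH:7]>>CO[c:5]1[o:9][c:3](C)[c:1](-c2ccccn2)[c:4](=[O:6])[cH:7]1`. As drawn, from left to right, this step is a [4+2] cycloaddition of an alpha-oxoketene with an alkyne to a 4H-pyran-4-one. Two bonds form: C4-C7 and O9-C5. The product holds a six-membered ring. In that ring O9 stands between C3 and C5, C4 keeps O6 as a carbonyl group, and C1 keeps the pyridyl ring.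

From these structures the forecaster reasoned that the methoxy group would push electron density onto C7. C7 should then be the nucleophilic end of the alkyne, and C5 should be its electrophilic end. The forecaster judged C4 to be the most electrophilic site of the ketene partner. C7 should therefore attack C4 first, while O9 should swing toward C5 to close the ring. The forecaster concluded that C4-C7 should be the first bond to change, and it expected the ring closure to come in a distinct later stage. The forecaster also reasoned that two activated partners and a strongly downhill step should place the transition state early on the path. The same features should keep the barrier down.

What follows is electronic energy at B3LYP-D3(BJ)/def2-SVP in the gas phase wherever nothing else is named, with each barrier counted from the complex of the two partners. The bond orders are of Wiberg's kind, in the IAO basis and the charges are IAO charges.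

Where does the transition state lie? The transition state lies at 18% of the stretch of the path in which the bonds change. The bonds to look at there are O9-C5 and C4-C7: at 18% of the stretch of the path in which the bonds change the electronic energy at B3LYP-D3(BJ)/def2-SVP in the gas phase is 12.1 kcal/mol above the complex of the two partners, with O9-C5 at 2.63 Å (bond order 0.02), C4-C7 at 2.12 Å (0.30). In the calculation the climb comes out as a barrier of 12.1 kcal/mol in electronic energy above the complex of the two partners at B3LYP-D3(BJ)/def2-SVP in the gas phase. Beside it stands a barrier of 16.3 kcal/mol in electronic energy above the complex of the two partners at ωB97M-V/def2-TZVP//B3LYP-D3(BJ)/def2-SVP in the gas phase. Concerning the height, the blind forecast of 11.0 kcal/mol for the barrier in electronic energy above the complex of the two partners at B3LYP-D3(BJ)/def2-SVP in the gas phase came out 1.1 kcal/mol too low, which counts as a hit. The blind forecast that the transition state would be early holds: judged by how far the bond changes have come, the transition state is early.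

Do C4-C7 and O9-C5 change together or one after the other? The forecast that C4-C7 would change before O9-C5 along the path holds: along the path C4-C7 changes before O9-C5. Taken bond by bond, C4-C7 reaches half of its change at 32% of the stretch of the path in which the bonds change, and O9-C5 reaches half of its change at 72% of that stretch. As for the shape of the path, the blind forecast that the path would run in two stages does not hold: the path has a single stage.

Back at O9-C5 and C4-C7, at 100% of the stretch of the path in which the bonds change the electronic energy at B3LYP-D3(BJ)/def2-SVP in the gas phase is 50.2 kcal/mol below the complex of the two partners, with O9-C5 at 1.41 Å (bond order 1.00), C4-C7 at 1.47 Å (1.08). At 100% of that stretch the path is not yet at its end: the energy there lies 19.2 kcal/mol above the minimum at the product end of the path. The computed step has a reaction energy of -69.4 kcal/mol in electronic energy between the minima at the two ends of the path at B3LYP-D3(BJ)/def2-SVP in the gas phase.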